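Two bonds have to be made in `C/[CH:4]=[CH:9]\[CH:2]=[CH2:3].FC(F)(F)c1cccc([CH:1]=[O:8])c1>>C[C@H:4]1[CH:9]=[CH:2][CH2:3][C@H:1](c2cccc(C(F)(F)F)c2)[O:8]1`: C3-C1 and C4-O8. What has to give way are double bonds. On the diene, C3-C2 drops to a single bond, C9-C4 drops to a single bond, and C2-C9 rises to a double bond. On the aldehyde, C1-O8 drops to a single bond.

The step drawn here, read from left to right, is a hetero-Diels-Alder reaction of a diene with a heterodienophile.

Let us read the atoms off the board. C4 carries the methyl group, and C3 is the methylene end of the diene. C1 carries the benzene ring with the trifluoromethyl group. In the product, C1, C3, C2, C9, C4 and O8 make a six-membered ring with one oxygen in it, and C2-C9 is its double bond.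

Between these two ends lies the saddle point. In the calculation the reacting atoms form a ring of six atoms there, and the shape is endo. That saddle point and the minima on both sides are optimised at B3LYP-D3(BJ)/def2-SVP, the geometry's own level. Every other level on our board today is a single point on those geometries.

So we have plain questions to put. How high is this saddle point above the starting molecules? How much does that number differ when we keep the geometries and change the level? And what is the energy between the two sides at each level?

The setting, unless another is named: electronic energy, B3LYP-D3(BJ)/def2-SVP, the gas phase, with a barrier measured from the separated molecules.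

We begin with the differences, and we take them in the order that the names suggest. The basis set stays, and the dispersion term leaves the name of the level. Set against B3LYP-D3(BJ)/def2-SVP, B3LYP/def2-SVP//B3LYP-D3(BJ)/def2-SVP raises the barrier, counted from the separated molecules, by 10.5 kcal/mol; both barriers are in electronic energy in the gas phase. Now the name of the functional stays, with the dispersion term back, and the basis set changes. Set against B3LYP-D3(BJ)/def2-SVP, B3LYP-D3(BJ)/def2-TZVP//B3LYP-D3(BJ)/def2-SVP raises the barrier, counted from the separated molecules, by 3.9 kcal/mol; both barriers are in electronic energy in the gas phase. We keep that basis set and change the name of the functional. Set against B3LYP-D3(BJ)/def2-SVP, PBE0-D3(BJ)/def2-TZVP//B3LYP-D3(BJ)/def2-SVP raises the barrier, counted from the separated molecules, by 1.2 kcal/mol; both barriers are in electronic energy in the gas phase.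

Now the barriers themselves, in the same order of levels, with the geometry's own level at the head. In the calculation, one set of structures, the saddle point and the minima on both sides as optimised at B3LYP-D3(BJ)/def2-SVP, gives a barrier in electronic energy above the separated molecules in the gas phase of 21.3 kcal/mol at B3LYP-D3(BJ)/def2-SVP, 31.8 kcal/mol at B3LYP/def2-SVP, 25.2 kcal/mol at B3LYP-D3(BJ)/def2-TZVP and 22.5 kcal/mol at PBE0-D3(BJ)/def2-TZVP.

That leaves the two ends of the path, and we write them in a column in the same order. At the head of the column stands a reaction energy of -24.0 kcal/mol in electronic energy between the separate, relaxed molecules of the two sides at B3LYP-D3(BJ)/def2-SVP in the gas phase. Next on the board comes a reaction energy of -16.9 kcal/mol in electronic energy between the separate, relaxed molecules of the two sides at B3LYP/def2-SVP//B3LYP-D3(BJ)/def2-SVP in the gas phase. The third entry is a reaction energy of -17.6 kcal/mol in electronic energy between the separate, relaxed molecules of the two sides at B3LYP-D3(BJ)/def2-TZVP//B3LYP-D3(BJ)/def2-SVP in the gas phase. The column closes with a reaction energy of -27.8 kcal/mol in electronic energy between the separate, relaxed molecules of the two sides at PBE0-D3(BJ)/def2-TZVP//B3LYP-D3(BJ)/def2-SVP in the gas phase.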